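Which bonds change, and between which labelled atoms, in the reaction `CC(=O)c1ccc([C:1](=[O:10])[CH:5]=[C:3]=[O:6])cc1.[CH:7]#[CH:4]>>CC(=O)c1ccc(-[c:1]2[o:10][cH:7][cH:4][c:3](=[O:6])[cH:5]2)cc1`?

In the alpha-oxoketene `CC(=O)c1ccc([C:1](=[O:10])[CH:5]=[C:3]=[O:6])cc1`, C1 is a ketone carbon: it bears O10 by a double bond, a benzene ring on one side and the methine carbon C5 on the other. That benzene ring carries an acetyl group para to C1, and this acetyl group stands apart from the labelled atoms. C5 bears one hydrogen and is joined by a double bond to C3, the central carbon of the ketene unit. C3 bears no hydrogen, and its second double bond goes to O6. The alkyne `[CH:7]#[CH:4]` has no substituent at all: C7 and C4 are joined by a triple bond, and each bears one hydrogen.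

As drawn, from left to right, this step is a [4+2] cycloaddition of an alpha-oxoketene with an alkyne to a 4H-pyran-4-one.

The chain O10, C1, C5, C3 has O10 at one end and C3 at the other, and the alkyne brings C7 and C4 to those two ends. Two bonds form, O10-C7 and C3-C4, and no bond breaks. O10-C1 drops to a single bond. C1-C5 rises to a double bond. C5-C3 drops to a single bond. C7-C4 drops from a triple to a double bond.

New in the product is a six-membered ring of O10, C1, C5, C3, C4 and C7. O10 now bears two carbons, C1 and C7. C3 is bonded to C4 and C5 and bears O6 as the ring's carbonyl oxygen. C1 still bears the benzene ring, and C5, C4 and C7 each bear one hydrogen.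

In this class two molecules meet at the saddle point; level, geometries and harmonic frequencies: B3LYP-D3(BJ)/def2-SVP, gas phase; both barriers count from the separated molecules. Vibrations keep half a quantum each even at absolute zero: the zero-point energy; its change on the way to the saddle point goes into the barrier. 14.6 kcal/mol in electronic energy, 15.7 kcal/mol with zero-point energy: a correction of +1.1 kcal/mol. In the 239 reactions counted for this class the median correction is +1.0 kcal/mol, four in five from +0.7 kcal/mol to +1.3 kcal/mol. What to try on a further reaction of the class: add 1.0 kcal/mol, allow a margin of 0.3 kcal/mol; at least four cases in five stayed inside that. Here: 15.6 kcal/mol by the sum, 15.7 kcal/mol by the calculation: 0.1 kcal/mol apart, inside the margin.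

How often such an estimate holds was counted on some computed cases of the class; for further cases it may hold less often.

On the same geometries the more reliable ωB97M-V/def2-TZVP gives this step an electronic barrier of 22.5 kcal/mol.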